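What the forecaster could see were the structures and the bonds that change; what it could not see was any number of the calculation. The step as drawn is `c12ccc(Cl)cc1[n+](c(C#N)c(N(CCN(C)C)[C:4](=[O:6])[O:2][C:1]([CH3:9])(C)C)[n+]2[O-])[O-]>>c12c(cc(Cl)cc2)[n+](c(C#N)c([n+]1[O-])N([C:4](=[O:2])[OH:6])CCN(C)C)[O-].[C:1](C)(C)=[CH2:9]`. In kind, the step is a loss of isobutene from a tert-butyl carbamate.

In the reactant, C4 carries the doubly bonded O6 and the singly bonded O2. O2 is joined to the tertiary carbon C1, and H9 sits on C9, one of the three methyl carbons of C1. C4 is also joined to a nitrogen that bears a dimethylaminoethyl chain and a two-ring system with a cyano group and a chlorine. Two bonds break, O2-C1 and C9-H9, and one forms, O6-H9. In the products, C4-O2 becomes double, C4-O6 becomes single, and C1-C9 turns into a double bond.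

The forecaster pictured one concerted act. O6 would take H9 from C9 as an internal base, and O2-C1 would break in the same act. The forecaster expected O2-C1 to stretch well ahead of the transfer of H9. C1 should then be cation-like, and the carboxyl unit should be anion-like. The forecaster reasoned that the methyl groups would stabilise the cation-like centre. The electron-poor ring should pull the nitrogen lone pair away from the carbonyl, and the departing carbamate should then be a better leaving group. That pull should also make O6 a weaker base, and this should offset part of the gain. The forecaster judged the net effect to be a lowering of the barrier. The forecaster reasoned that the gas phase would offer nothing to stabilise the ion-pair character, so that this lack should weigh on the barrier.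

For the transition state, H9 was expected to lie about equally between C9 and O6. The forecaster reasoned that the proton would go from a methyl group on the cation-like carbon to a fairly basic oxygen. Because the oxygen would be anion-like, the transfer should stand slightly past its midpoint. The forecaster expected C9-H9 to be stretched and O6-H9 to be a little shorter than it.

Both energies and geometries were computed with OrbMol v2, a neural network potential. The potential imitates ωB97M-V in def2-TZVPD. Electronic energies were corrected by a small network trained on similar steps at the potential's target DFT level. Throughout, the zero is the path's first minimum, in gas-phase free energy (298 K and 1 atm, low modes after Grimme).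

The computation finds a barrier of 33.8 kcal/mol. The blind forecast of 35.0 kcal/mol for the barrier lay 1.2 kcal/mol too high. The step as a whole carries a 9.5 kcal/mol reaction energy from one end of the path to the other, with the products still together as one complex. A single initial conformer underlies the barrier.

Now the geometry. Bond orders are of Wiberg's kind, from GFN2-xTB. The bond between the carbamate oxygen and the tertiary carbon shows an O2-C1 separation of 1.47 Å at the start of the path and O2-C1 measuring 2.28 Å in the transition state. Beside that length stands a bond order of 0.15 for O2-C1. The heavy-atom skeleton around it has a bond order of 1.39 for C4-O6, a bond order of 1.46 for C4-O2 and a bond order of 1.36 for C1-C9.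

On the carbon side of H9, the optimised structures have C9-H9 of length 1.09 Å in the path's first minimum and C9-H9 measuring 1.24 Å at the saddle. The forecast of 1.32 Å for C9-H9 ended up 0.08 Å too long. The same bond has a bond order of 0.56 for C9-H9.

The oxygen side of H9 remains. The new bond shows O6-H9 measuring 0.98 Å at the product end. Its computed values in the saddle-point structure are a bond order of 0.25 for O6-H9 in the transition state and O6-H9 measuring 1.44 Å in the transition structure. The forecast of 1.30 Å for O6-H9 came out 0.14 Å too short. The thermal terms were taken from the potential without the correction.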